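What has to happen to the atoms in `c1ccc(O[C:8]([CH:7]=[C:2]=[O:10])=[O:9])cc1.C[C:6]#[C:1]C>>C[c:6]1[o:9][c:8](Oc2ccccc2)[cH:7][c:2](=[O:10])[c:1]1C`, and what becomes of its barrier?

Two bonds have to be made, O9-C6 and C2-C1, and every atom pair bonded in the reactants is still bonded in the product. The step drawn here, read from left to right, is a [4+2] cycloaddition of an alpha-oxoketene with an alkyne to a 4H-pyran-4-one.

Take the molecules one at a time. In `[O:10]=[C:2]=[CH:7][C:8](=[O:9])Oc1ccccc1`, C2 is the central carbon of the ketene, double-bonded to both O10 and C7. C7 carries one hydrogen and is joined to C8, the carbonyl carbon of a phenyl ester, which holds O9 as its carbonyl oxygen and a phenoxy group as its other substituent. In `C[C:6]#[C:1]C`, C6 and C1 are the two ends of a triple bond, and each carries one methyl group. The new bonds join the ends of the chain O9, C8, C7, C2 to the ends of the triple bond, so a ring of six atoms closes. Within that ring, O9-C8 drops to a single bond, C7-C2 drops to a single bond, C8-C7 rises to a double bond, and C6-C1 drops to a double bond. The product `C[c:6]1[o:9][c:8](Oc2ccccc2)[cH:7][c:2](=[O:10])[c:1]1C` has O10 as a ketone oxygen on C2, across the ring from O9. C8 ends with two oxygens on it, O9 and the phenoxy oxygen, and C6 with O9 and a methyl group.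

Every barrier here is an electronic energy at B3LYP-D3(BJ)/def2-SVP; the structures are the gas-phase ones throughout, and a solvent model is laid on them in single-point calculations; as its zero a barrier has the separated molecules. From the gas phase to a conductor-like polarizable continuum model of toluene this step's barrier goes from 14.8 kcal/mol to 14.7 kcal/mol: the change of medium shifts the barrier by -0.1 kcal/mol. Looking at all 277 counted steps of this class, the barrier shifts by a median of +1.4 kcal/mol, in eight of ten steps by +0.8 kcal/mol to +1.8 kcal/mol; this step, itself counted, lies below that span. For a further step that belongs to this class, the estimate of the barrier in the conductor-like model of toluene is the value in the gas phase plus 1.4 kcal/mol; that estimate has a margin of 0.6 kcal/mol, the span's greatest distance from the median; the margin takes up the spread of the shift: how near a continuum model comes to a real solvent is another matter. With this step's own numbers the rule reads 14.8 kcal/mol plus 1.4 kcal/mol, or 16.2 kcal/mol, and the calculation in the conductor-like model of toluene has 14.7 kcal/mol; the gap, 1.5 kcal/mol, lies outside the margin; had nothing been added, only 0.1 kcal/mol would lie between the two: this step is served better without the rule. With the geometries unchanged, a better level, ωB97M-V/def2-TZVP, gives this step a gas-phase barrier of 22.5 kcal/mol.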